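`FC(F)(F)[C:8]#[N+:2][S-:3].N#CC/[N:6]=[CH:4]/c1ccccc1>>N#CC[N:6]1[C:8](C(F)(F)F)=[N:2][S:3][C@H:4]1c1ccccc1`

`[CH:8]#[N+:2][S-:3].N#CC/[N:6]=[CH:4]/c1ccccc1>>N#CC[N:6]1[CH:8]=[N:2][S:3][C@H:4]1c1ccccc1`

One class holds both reactions shown: taken from left to right as drawn, either one is a 1,3-dipolar cycloaddition of a nitrile sulfide to an imine.

One group tells these two drawings apart: the trifluoromethyl member carries a trifluoromethyl group on C8, and the hydrogen member carries a hydrogen atom on that carbon. The bond changes are the same for both members. On the left-hand side of each reaction stand two separate molecules. One is the nitrile sulfide, a chain of C8, N2 and S3 with a formal plus charge on N2 and a formal minus charge on S3. The other is the imine, with N6 doubly bonded to C4, a phenyl ring on C4 and a cyanomethyl group on N6. On the right-hand side stands one molecule, built around a five-membered ring of N6, C8, N2, S3 and C4, and the formal charges are gone. The right-hand side has two bonds that the left-hand side lacks: C8-N6 forms, and S3-C4 forms. No link between two atoms is gone outright. The triple bond C8-N2 drops to a double bond, and N6-C4 drops to a single bond. The varied group sits directly on C8 on both sides, so it stands on an atom whose bonds change. On the right-hand side N2 and N6 are next to that carbon, and S3-C4 stands further off, with N2 or N6 between it and C8.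

Reactants and products keep the structures optimised at B3LYP-D3(BJ)/def2-SVP, where their harmonic frequencies are computed as well; both reaction energies are defined alike: the difference between the separate, relaxed molecules of the two sides, with the left-hand side subtracted; reaction energies are ranked with their signs, the more negative being the lower, and not ranked at 1.0 kcal/mol or less apart; only the kind of energy changes; level and medium stay B3LYP-D3(BJ)/def2-SVP and the gas phase; the conditions behind a free energy are an ideal gas at 1 atm for each molecule, and 298.15 K; two molecules end as one in both reactions: translation and rotation are given up for vibration, a loss of entropy that the free energy counts and the electronic energy does not.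

For the reaction energy in electronic energy the calculation returns -47.4 kcal/mol for the trifluoromethyl member and -41.2 kcal/mol for the hydrogen member; the difference comes to 6.2 kcal/mol, and the lower value belongs to the trifluoromethyl member.

The reaction energies in free energy are -29.6 kcal/mol (the trifluoromethyl member) and -25.3 kcal/mol (the hydrogen member); the trifluoromethyl member's reaction energy is the lower of the two, by 4.3 kcal/mol.

On paper, the hydrogen member's reaction forwards and the trifluoromethyl member's backwards add up to an exchange, whose energy is the hydrogen member's reaction energy less the trifluoromethyl member's.

The step from electronic energy to free energy changes the reaction energy of the trifluoromethyl member by +17.8 kcal/mol and that of the hydrogen member by +15.9 kcal/mol; the difference between the two changes by 1.9 kcal/mol, from +6.2 kcal/mol to +4.3 kcal/mol.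

For this class the count runs over 67 pairs, which draw on 56 reactions: the median shift of a reaction energy is 17.4 kcal/mol in size, the median change of a difference 0.6 kcal/mol; eight in ten differences change by 2.0 kcal/mol or less; a lower member can be named in electronic energy in 51 pairs: in free energy the same member is lower in 47, the other in none, and the call is too close in 4; this pair is part of that count.

For a pair of the class that was not counted, the difference in free energy can be put equal to the one in electronic energy, a rule that is off by 2.0 kcal/mol or less eight times out of ten; the lower member stays the lower in 47 of 51 pairs that can be ranked; one reaction energy alone shifts by 17.4 kcal/mol in the median, at least double the 0.6 kcal/mol of a difference; agreement between the two settings is counted; the accuracy of the harmonic treatment is a separate matter.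

Carried over unchanged, this pair's difference would be off by 1.9 kcal/mol, within the 2.0 kcal/mol allowed; the ranking is the same both times: the trifluoromethyl member lies lower in electronic energy and in free energy.

How often such an estimate holds was counted on some computed cases of the class; for further cases it may hold less often.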